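As drawn in `C/[CH:4]=[CH:7]/[CH:6]=[CH2:1].Clc1ccc(C[CH:2]=[O:5])cc1>>C[C@@H:4]1[CH:7]=[CH:6][CH2:1][C@@H:2](Cc2ccc(Cl)cc2)[O:5]1`, C4 bears a methyl group and C1 is the methylene end of the conjugated chain, while C2 is an aldehyde carbon bearing a benzyl arm whose ring carries chlorine in the para position.

The step drawn here, read from left to right, is a hetero-Diels-Alder reaction of a diene with a heterodienophile.

Two new bonds are needed, C1-C2 and C4-O5. Within the chain, C6-C7 rises to a double bond, while C1-C6 drops to a single bond and C7-C4 drops to a single bond. C2-O5 also drops to a single bond. The product is a six-membered ring holding one oxygen atom and one remaining carbon-carbon double bond. The transition state located by the calculation is exo, and its reacting atoms form a ring of six atoms.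

The forecaster reasoned that the aldehyde had no activating group. It judged that the benzyl arm on C2 was a plain alkyl substituent and that the remote chlorine could withdraw only weakly. The forecaster assumed a thermal, unpolarized reaction with no Lewis acid on the oxygen. The forecaster expected a harder climb than for an all-carbon analogue because it judged the carbonyl pi bond a poor partner for a neutral diene. It pictured the forming carbon-oxygen bond as long and weak at the transition state.

The forecaster reasoned that two pi bonds were traded for two sigma bonds and that one of these was a strong carbon-oxygen bond. It argued that the carbonyl pi bond lost was stronger than an olefinic one. It concluded that the release should be smaller than for the carbocyclic version. It assumed that the methyl and benzyl substituents would add little.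

From here on, energies are given in electronic energy at ωB97M-V/def2-TZVP//B3LYP-D3(BJ)/def2-SVP in the gas phase and a barrier is counted from the separated molecules, unless something else is named. The calculation arrives at a barrier that comes to 20.8 kcal/mol above the separated molecules, in electronic energy at ωB97M-V/def2-TZVP//B3LYP-D3(BJ)/def2-SVP in the gas phase. The blind forecast of 27.0 kcal/mol for the barrier in electronic energy above the separated molecules at ωB97M-V/def2-TZVP//B3LYP-D3(BJ)/def2-SVP in the gas phase was 6.2 kcal/mol too high.

Turning to the method, with the saddle point and the minima on both sides kept as optimised at B3LYP-D3(BJ)/def2-SVP, the barrier in electronic energy above the separated molecules in the gas phase comes to 15.3 kcal/mol at B3LYP-D3(BJ)/def2-SVP, 24.6 kcal/mol at B3LYP/6-31G(d), 19.5 kcal/mol at M06-2X/6-311+G(d,p) and 20.8 kcal/mol at ωB97M-V/def2-TZVP. With B3LYP-D3(BJ)/def2-SVP as the reference, B3LYP/6-31G(d)//B3LYP-D3(BJ)/def2-SVP gives a barrier, counted from the separated molecules, that is 9.3 kcal/mol higher, in electronic energy in the gas phase. With B3LYP-D3(BJ)/def2-SVP as the reference, M06-2X/6-311+G(d,p)//B3LYP-D3(BJ)/def2-SVP gives a barrier, counted from the separated molecules, that is 4.2 kcal/mol higher, in electronic energy in the gas phase.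

The step shows a reaction energy of -25.0 kcal/mol between the minima at the two ends of the path, in electronic energy at ωB97M-V/def2-TZVP//B3LYP-D3(BJ)/def2-SVP in the gas phase. The same step has a reaction energy of -22.1 kcal/mol between the minima at the two ends of the path, in electronic energy at B3LYP-D3(BJ)/def2-SVP in the gas phase. The calculation also yields a reaction energy of -29.4 kcal/mol between the separate, relaxed molecules of the two sides, in electronic energy at ωB97M-V/def2-TZVP//B3LYP-D3(BJ)/def2-SVP in the gas phase. The blind forecast of -22.0 kcal/mol for the reaction energy in electronic energy between the separate, relaxed molecules of the two sides at ωB97M-V/def2-TZVP//B3LYP-D3(BJ)/def2-SVP in the gas phase was 7.4 kcal/mol too high.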